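Start with me at the reactant end of the path, where no bond has started to change. You have two molecules side by side, and the step as drawn is `C/[CH:6]=[N+:9](/C)[O-:5].C[C:2]#[C:8]c1cccnc1>>C[C@H:6]1[N:9](C)[O:5][C:2](C)=[C:8]1c1cccnc1`. The step drawn here, read from left to right, is a 1,3-dipolar cycloaddition of a nitrone to an alkyne.

Read the left-hand partner atom by atom. C6 carries a methyl group and one hydrogen and is drawn with a double bond to N9. N9 carries a methyl group and a formal positive charge, and it is joined to O5, which carries the formal negative charge. Now the right-hand partner. C2 and C8 are joined by a triple bond; C2 carries a methyl group, and C8 carries the pyridine ring.

Now go across the arrow and compare. Two bonds form: C6-C8 and O5-C2. C6-N9 drops to a single bond. C8-C2 is drawn as a double bond on the product side. The atoms C6, N9, O5, C2 and C8 make up a five-membered ring in the product, with the pyridine ring on C8 and the methyl group on C2. C6 keeps its methyl group and its hydrogen and is a stereocentre in the drawing.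

That tells you which atoms to watch, so keep those labels in your head. The drawing leaves open how high the way across goes and where on the path its highest point lies.

Two conventions for what comes next. Energies are given in electronic energy at B3LYP-D3(BJ)/def2-SVP in the gas phase and a barrier is counted from the complex of the two partners, unless something else is named. Bond orders are Wiberg bond orders in the IAO basis.

Now stop on the path and keep your eyes on the pair C6 and C8 and the pair O5 and C2. In the calculation, the point at 24% of the stretch of the path in which the bonds change has an electronic energy at B3LYP-D3(BJ)/def2-SVP in the gas phase of 16.3 kcal/mol above the complex of the two partners, with 2.46 Å for C6-C8 (bond order 0.13), 2.22 Å for O5-C2 (0.18).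

Where does the transition state lie? The transition state is reached at 42% of the stretch of the path in which the bonds change. And how high is it? The calculation gives a 19.2 kcal/mol barrier above the complex of the two partners, in electronic energy at B3LYP-D3(BJ)/def2-SVP in the gas phase. Beside it stands a 21.7 kcal/mol barrier above the complex of the two partners, in electronic energy at ωB97M-V/def2-TZVP//B3LYP-D3(BJ)/def2-SVP in the gas phase. Is this transition state early or late? Early or late is judged here by the bond orders: on average the two forming bonds have come 32% of their way at the transition state (early under 40%, late over 60%), which makes it early; the place on the way, in per cent of the stretch, is a second measure. The path has a single stage.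

Look once more at C6 and C8, and at O5 and C2. Then the point at 76% of the stretch of the path in which the bonds change has an electronic energy at B3LYP-D3(BJ)/def2-SVP in the gas phase of 1.4 kcal/mol below the complex of the two partners, with 1.82 Å for C6-C8 (bond order 0.76), 1.67 Å for O5-C2 (0.79). The path goes on beyond the point at 76% of that stretch: the energy there is still 36.5 kcal/mol above the minimum at the product end of the path. The step comes with a reaction energy that comes to -37.9 kcal/mol between the minima at the two ends of the path, in electronic energy at B3LYP-D3(BJ)/def2-SVP in the gas phase.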